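`CCC(=O)[N-:5][N+:3](C)=[CH2:4].COC[C:9]#[CH:8]`

You need two new bonds in this step, C4-C9 and N5-C8, and both stand in the drawing: `CCC(=O)[N-:5][N+:3](C)=[CH2:4].COC[C:9]#[CH:8]>>CCC(=O)[N:5]1[N:3](C)[CH2:4][C:9](COC)=[CH:8]1`. The step drawn here, read from left to right, is a 1,3-dipolar cycloaddition of an azomethine imine to an alkyne. What do you have on the left? The azomethine imine is an open chain. N5 carries the negative formal charge and a propanoyl group, and N3 carries the positive formal charge, a methyl group and a double bond to C4, a methylene end. Its partner is the alkyne, in which C8 is the terminal carbon, bearing one hydrogen, and C9 bears a methoxymethyl group. What do you have on the right? You have one neutral molecule, a five-membered ring with two adjacent nitrogens. Which ends meet? The methylene end C4 meets C9, the alkyne carbon with the methoxymethyl group, and N5, with its propanoyl group, meets C8, the carbon with the hydrogen. Does any bond break outright? None does. C4-N3 drops to a single bond, and C9-C8 drops to a double bond. The formal charges on N5 and N3 are gone on the product side. By reaction energy is meant the difference between the separate, relaxed molecules of the two sides; all energies are electronic energies in the gas phase; the geometries come from B3LYP-D3(BJ)/def2-SVP and stay the same at both levels. This step's reaction energy is -59.7 kcal/mol at B3LYP/def2-SVP and -66.6 kcal/mol at B3LYP-D3(BJ)/def2-SVP: a shift of -6.9 kcal/mol. In this class, with 137 steps counted, the shift has its median at -7.9 kcal/mol; -9.4 kcal/mol to -6.8 kcal/mol holds eight of ten; this step is among those counted and lies inside that span. As to a further step of the class, the reaction energy at B3LYP-D3(BJ)/def2-SVP is estimated as the one at B3LYP/def2-SVP less 7.9 kcal/mol; the margin is 1.5 kcal/mol (how far the span above reaches from its median); the margin tells how well the one level can stand in for the other in this class, not how accurate either is. This step by the rule: -59.7 kcal/mol less 7.9 kcal/mol comes to -67.6 kcal/mol; the value computed at B3LYP-D3(BJ)/def2-SVP is -66.6 kcal/mol; 1.0 kcal/mol apart, inside the margin.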